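We start at the board with the bonds in play: `[Pd:4](<-[C:6]1N(C=CN1C(C)C)C(C)C)([C@H:5](C(OC)=O)[CH2:1]c1cncc(Cn2c(c3ccccc3[nH]2)=O)c1)[Cl:3]>>[PdH:4]<-1(<-[C:6]2N(C(C)C)C=CN2C(C)C)([Cl:3])<-[CH:5](=[CH:1]1c1cc(cnc1)Cn1c(=O)c2ccccc2[nH]1)C(=O)OC` As drawn, Pd4-H1 forms, and C1-H1 breaks; C1 joins Pd4 as part of the bound alkene. In kind, the step is a beta-hydride elimination at palladium. Arrows in the drawing mark atoms through which ligands lend electrons to the metal, and neighbouring carbons with arrows are held side-on as one unit. The structures and energies stem from OrbMol v2, which is a neural network potential. At the start Pd4 carries a diisopropyl imidazolylidene carbene and chloride. The drawing omits it, but at the start H1 and C1 are already held by Pd4, an agostic contact. On Pd4, C5 lies opposite C6 at the start and the former H1 opposite Cl3 at the end; rearranged forms were left out. The bound alkene ends with its two groups on one side of the double bond. We also read a pyridine ring on C1 and a methyl ester on C5, and an indazolone arm hangs from the pyridine ring through a methylene link.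

The forecaster saw the kind of step, the drawing and a short note on the start, and no number. The forecaster reasoned that the start already stood far along the path, with C1-H1 stretched on the metal and no ligand needing to leave, and that only a short slide of H1 onto Pd4 remained as C5 and C1 tightened into a side-on double bond, which pointed to a small barrier. It took the strongly donating carbene C6 to weaken the metal-alkyl bond opposite it, saw H1 arriving opposite weakly opposing chloride without penalty to the new hydride bond, and let the pyridyl ring support the growing double bond and bear some positive charge at C1. Against this it weighed the ester on C5, which made the alkyl tightly held and electron-poor, made the metal less willing to give up the agostic contact and left a weaker donor alkene, all pushing the barrier up somewhat. It counted the isopropyl groups as mild crowding and the remote indazolone arm as a spectator. It settled on a low barrier on a flat surface, with a saddle point fairly late in hydrogen transfer, Pd4-H1 almost a finished hydride bond and C1-H1 well stretched.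

Now we turn to the calculation. OrbMol v2 was fitted to ωB97M-V/def2-TZVPD, and a small network taught at that level on like steps corrected its electronic energies. Zero-point energy is not part of the electronic energies, while a hydrogen moves in this step. Values are gas-phase electronic energy, counted from the starting minimum. We find a saddle point 3.0 kcal/mol above the start. One starting conformer stands behind the barrier. For the barrier the forecast stood at 6.0 kcal/mol, 3.0 kcal/mol too high. The end lies at 0.0 kcal/mol against the start, which counts as level. One barrier of the step, forward or back, is near the error of the method.

Next we put the geometry on the board. C1-H1 passes from 1.21 Å at the outset to 1.67 Å at the top. The guess of 1.55 Å for C1-H1 in the transition state ended up 0.12 Å too short. At the top Pd4-H1 is 1.56 Å, at the finish 1.53 Å. The guess for Pd4-H1 in the transition state, 1.60 Å, ended up 0.04 Å too long. Pd4-C1 goes from 2.29 Å at the outset to 2.24 Å at the top. Pd4-C5 is 2.12 Å at the top, against 2.04 Å at the outset and 2.22 Å at the finish, and at the top C5-C1 measures 1.41 Å; it is 1.49 Å at the outset and 1.37 Å at the finish. Pd4-C6 goes from 2.08 Å through 2.05 Å at the top to 2.01 Å, and at the outset Pd4-Cl3 is 2.32 Å, at the top 2.38 Å, at the finish 2.42 Å.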